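Which bonds have to be made and broken in `C[C:8]1=[CH:10][C@H:5]2[C:11](=O)[O:4][C@@H:2]1[C:6](c1ccco1)=[CH:9]2>>C[c:8]1[cH:10][cH:5][cH:9][c:6](-c2ccco2)[cH:2]1.O=[C:11]=[O:4]`? As drawn, from left to right, this step is a retro-Diels-Alder loss of carbon dioxide from the bicyclic adduct of a 2-pyrone and an alkyne. Start with the two bonds that break, C5-C11 and C2-O4. Every other change here is a change of order between atoms that are already bonded.

Now read the reactant, `C[C:8]1=[CH:10][C@@H:5]2[CH:9]=[C:6](c3ccco3)[C@H:2]1[O:4][C:11]2=O`, with the labels beside it. Where are C2 and C5? They are the two bridgeheads, and three bridges of two atoms each run between them: C8 and C10, C6 and C9, O4 and C11. Any two bridges make a six-membered ring with the bridgeheads, so you are looking at three such rings sharing C2 and C5.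

What sits on each of these atoms? C2 bears one hydrogen, and so does C5. C8 carries the methyl group, and C6 carries a furan ring, joined through the furan carbon next to its oxygen. C10 and C9 each bear one hydrogen. C11 is the carbonyl carbon of the ester group that forms the third bridge: it holds its doubly bonded oxygen and O4. Notice that C8 and C6 both stand directly on C2.

And the bonds that stay? Seven of them change order. C5-C10, C5-C9, C8-C2 and C2-C6, drawn single in the reactant, each gain double-bond character. C10-C8 and C9-C6, the two drawn double bonds, give up double-bond character. On the third bridge, O4-C11 rises to a double bond.

What is new in the products? You now have a benzene ring of six carbons, in `C[c:8]1[cH:10][cH:5][cH:9][c:6](-c2ccco2)[cH:2]1`, where C2 and C5 each bear a hydrogen as their one substituent, and the methyl group and the furan ring stand meta to each other on either side of C2. The third bridge has become `O=[C:11]=[O:4]`, with C11 doubly bonded to both its oxygens.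

Both barriers count from the reactant at its lowest located minimum, at B3LYP-D3(BJ)/def2-SVP, with geometries and harmonic frequencies of that level, as an ideal gas at 298.15 K and 1 atm; in this class one molecule passes through the saddle point. The Gibbs free energy of activation is the electronic barrier plus the changes in zero-point energy and thermal enthalpy, plus the entropy term, which is minus the temperature times the change in entropy. This reaction's barrier: 16.9 kcal/mol in electronic energy, 14.6 kcal/mol in free energy; the correction is -2.3 kcal/mol. The entropy term alone comes to -0.7 kcal/mol: a single molecule keeps its translation and nearly all its rotation on the way to the saddle point. 163 reactions counted for the class: a median correction of -1.9 kcal/mol, four in five between -2.2 kcal/mol and -1.5 kcal/mol; here it lies under that range. Among these reactions a correction of -1.9 kcal/mol brought the electronic barrier to the one in free energy, within a margin of 0.4 kcal/mol, in at least four cases in five. What the median correction gives here, 15.0 kcal/mol, misses the computed 14.6 kcal/mol by 0.4 kcal/mol: inside the margin; the margin is the longer of that range's two sides from the median, so a reaction beyond the end nearer the median can still lie inside it.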